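The question is how high the barrier of the step `CN(C)C(=O)[C:9](=[CH2:4])[CH2:5][S:3][C:2]#[N:1]>>CN(C)C(=O)[C:9]([CH2:4][N:1]=[C:2]=[S:3])=[CH2:5]` stands and what its transition state looks like.

The forecaster saw the structures, the bonds that change, the level and the medium, and it saw no number of the calculation. As drawn, from left to right, this step is a [3,3]-sigmatropic rearrangement of an allylic cyanate or thiocyanate to an isocyanate or isothiocyanate. In the reactant S3 links C5 to C2, C2 carries N1 by a triple bond, and C9 bears the dimethylamide group with a double bond to C4. N1-C4 forms and S3-C5 breaks, C2-S3 rises to a double bond and N1-C2 drops to a double bond, C5-C9 rises to a double bond and C9-C4 drops to a single bond. The atoms S3, C2, N1, C4, C9 and C5 form a ring of six atoms at the transition state.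

From these structures the forecaster reasoned that sulfur would be the better leaving partner and nitrogen the less willing nucleophile, and it mistook nitrogen for the softer end, which in a thiocyanate is the sulfur. It expected S3-C5 to be well stretched at the transition state and N1-C4 to be still long. The forecaster argued that S3-C5 should reach a long distance since it should be long from the start. The forecaster assumed that the dimethylamide group on C9 would conjugate with either double bond and influence reactant and product roughly alike. It judged that this group should change the barrier only a little. The forecaster expected the product to be somewhat more stable than the reactant. It concluded that the transition state should sit near the middle of the path. It also guessed a barrier height and a length for each of the two bonds.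

The calculation finds a saddle point with a single imaginary frequency of 287i cm-1, and the path has a single stage. N1-C4 makes up 72% of the stretching of the two forming and breaking bonds in the imaginary mode, and S3-C5 makes up 28% of the stretching of the two forming and breaking bonds in the imaginary mode.

Along the breaking bond the path runs from S3-C5 at 1.87 Å at the reactant end of the path to S3-C5 at 2.61 Å at the transition state. The forecast of 2.45 Å for S3-C5 was 0.16 Å too short. For the forming bond the saddle point has N1-C4 at 2.10 Å. The forecast of 2.15 Å for N1-C4 was 0.05 Å too long, which counts as a hit. The path ends with N1-C4 at 1.41 Å at the product end of the path.

By bond order is meant the Wiberg bond order in the IAO basis, by charge the IAO charge, at B3LYP-D3(BJ)/def2-SVP. The two bonds at the open ends of the ring show N1-C4 with a bond order of 0.34 at the transition state and S3-C5 with a bond order of 0.32. The sulfur-carbon-nitrogen unit carries C2-S3 with a bond order of 1.54 and N1-C2 with a bond order of 2.36. The three carbons C5, C9 and C4 carry C5-C9 with a bond order of 1.50 and C9-C4 with a bond order of 1.38. On the sulfur the path runs from a charge of 0.23 e on S3 at the reactant end of the path to a charge of 0.01 e on S3 at the transition state. On the nitrogen it runs from a charge of -0.24 e on N1 at the reactant end of the path to a charge of -0.31 e on N1 at the transition state.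

How far have the two bonds come? N1-C4 has covered 33% of the way to its product bond order, and S3-C5 has covered 66% of the way to its product bond order. At the transition state, N1-C4 is less advanced than S3-C5. The two forming and breaking bonds have made 50% of their change in bond order on average at the transition state. The blind forecast that the transition state would be central holds: this is a central transition state.

Now the energies. Energies are given in electronic energy at ωB97M-V/def2-TZVP//B3LYP-D3(BJ)/def2-SVP in the gas phase and a barrier is counted from the reactant at its lowest located minimum, unless something else is named. For the step as a whole there is a reaction energy that comes to -2.9 kcal/mol between the reactant and the product, each at its lowest located minimum, in electronic energy at ωB97M-V/def2-TZVP//B3LYP-D3(BJ)/def2-SVP in the gas phase. At B3LYP-D3(BJ)/def2-SVP, in electronic energy, the SMD (solvation model based on density) continuum model of acetonitrile in place of the gas phase moves the barrier, counted from the reactant at its lowest located minimum, by 0.8 kcal/mol: the two values count as about the same. At B3LYP-D3(BJ)/def2-SVP, in electronic energy, the SMD (solvation model based on density) continuum model of toluene in place of the gas phase moves the barrier, counted from the reactant at its lowest located minimum, by 0.8 kcal/mol: the two values count as about the same. Level after level on the same structures (the saddle point and the minima on both sides, from B3LYP-D3(BJ)/def2-SVP), the barrier in electronic energy above the reactant at its lowest located minimum in the gas phase reads 21.4 kcal/mol at B3LYP-D3(BJ)/def2-SVP, 22.5 kcal/mol at B3LYP-D3(BJ)/def2-TZVP, 27.3 kcal/mol at M06-2X/6-31G(d), 28.8 kcal/mol at M06-2X/def2-TZVP and 29.7 kcal/mol at ωB97M-V/def2-TZVP. The blind forecast of 27.0 kcal/mol for the barrier in electronic energy above the reactant at its lowest located minimum at ωB97M-V/def2-TZVP//B3LYP-D3(BJ)/def2-SVP in the gas phase was 2.7 kcal/mol too low.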